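Start with the groups at the reacting atoms, class, in this drawing: `C[C:7]#[N+:4][C-:2](Cl)[C:3](C)=[O:6]>>C[c:7]1[n:4][c:2](Cl)[c:3](C)[o:6]1`. As drawn, from left to right, this step is a ring closure of a C-acyl nitrile ylide to an oxazole. What sits where on the left? A methyl group stands on C7, the carbon of the triple bond to N4. An acetyl group hangs from C2, with C3 as its carbonyl carbon and O6 as its oxygen, and C2 carries the chlorine as well. You will see the formal plus charge on N4 and the formal minus charge on C2. What stands on the right? An oxazole, a neutral ring of five atoms. Which bond is new? C7-O6 forms, and that one new bond closes the ring. Which bond is gone? You find none broken outright: the other changes are changes of bond order. In a drawing of the oxazole with localised double bonds, C3-O6 drops to a single bond, C2-C3 rises to a double bond, and the triple bond C7-N4 becomes a double bond. In this class one molecule becomes another; energies, geometries and harmonic frequencies alike come from B3LYP-D3(BJ)/def2-SVP, gas phase; each reaction energy is the difference between the reactant and the product, each at its lowest located minimum: what the product side has, less what the reactant side has. The electronic reaction energy of this step, -42.9 kcal/mol, becomes -40.4 kcal/mol with zero-point energy: the correction amounts to +2.5 kcal/mol. Zero-point energy is what vibrations hold even at absolute zero, and the correction is its change from the reactant side to the product side; the number of molecules stays the same, so no free motion is traded for vibration: the correction comes from vibrations that have grown stiffer or softer. Taking every class together, over 17,607 computed steps in which one molecule becomes another, none larger than 26 non-hydrogen atoms, the median correction is 0.0 kcal/mol, four in five from -0.9 kcal/mol to +1.9 kcal/mol; so the rule by the count of molecules reads, for a step of no known class: its electronic reaction energy unchanged, with 1.9 kcal/mol as the margin. Within the class, over 54 counted steps, the correction has its median at +2.2 kcal/mol; +1.8 kcal/mol to +2.5 kcal/mol holds four of five; this step's own correction lies at the upper end of that range. The class's rule gives a further step's reaction energy with zero-point energy as its electronic reaction energy plus 2.2 kcal/mol, and its margin is 0.4 kcal/mol (how far that range reaches from its median: at least four in five of the counted steps stay within that margin); neither margin says how accurate a reaction energy is at this level: each measures the spread of the correction. This step by the count of molecules: -42.9 kcal/mol unchanged, against -40.4 kcal/mol from the calculation, a gap of 2.5 kcal/mol, outside the count's margin of 1.9 kcal/mol. With the class known, -42.9 kcal/mol plus 2.2 kcal/mol comes to -40.7 kcal/mol, which leaves 0.3 kcal/mol to the computed -40.4 kcal/mol, inside the class's margin of 0.4 kcal/mol; the nearer estimate is the class's. This step's electronic reaction energy is better taken from ωB97M-V/def2-TZVP, which on the same geometries gives -51.3 kcal/mol.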